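How much does the barrier of this step depend on the kind of calculation, and what margin belongs on a next step of its class?

Let us read the groups on the reacting atoms off the drawing: `C=[CH:1][O:4][CH:6](C)[O:9]C>>C[CH:6]=[O:4].C=[CH:1][O:9]C`. By its class are meant the steps of two public data sets, computed anew, that share its pattern of bonds formed, broken and changed in order between the same elements.

The reactant, `C=[CH:1][O:4][CH:6](C)[O:9]C`, is an acetal. Its central carbon, C6, carries two oxygens, O4 and O9, along with a methyl group and one hydrogen. O4 is the bridge between C6 and C1. C1 is the inner carbon of a vinyl group: it bears one hydrogen and is double-bonded to a methylene end. O9 has two neighbours, C6 and a methyl group, which makes it a methoxy oxygen. Each of the two oxygens has two single bonds as drawn. C1 and C6 are linked through O4, and C1 and O9 share no bond in the reactant.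

The other side of the arrow holds two molecules, acetaldehyde, `C[CH:6]=[O:4]`, and methyl vinyl ether, `C=[CH:1][O:9]C`. Reaching them takes changes at four bonds among these four atoms. C1-O9 forms. C1-O4 breaks, and C6-O9 breaks. C6-O4 rises to a double bond. C6 now bears a carbonyl oxygen, and C1 bears the methoxy oxygen on the vinyl group. The methyl group on C6, the methyl group on O9 and the carbon-carbon double bond at C1 stand as drawn on both sides of the arrow. At the saddle point the reacting atoms C1, O4, C6 and O9 form a ring of four atoms.

Geometries from B3LYP-D3(BJ)/def2-SVP; on them electronic energies in the gas phase, barriers from the minimum at the reactant end of the path. This step's barrier is 69.1 kcal/mol at B3LYP/def2-SVP and 68.7 kcal/mol at B3LYP-D3(BJ)/def2-SVP: it moves by -0.4 kcal/mol. That move has a median of -0.7 kcal/mol in its class (112 steps computed alike) and runs from -1.5 kcal/mol to -0.1 kcal/mol in eight of ten: this step lies inside that span. A next step of this class computed alike: its barrier at B3LYP/def2-SVP plus the class's median, give or take 0.8 kcal/mol, is what to expect at B3LYP-D3(BJ)/def2-SVP: it held in eight of ten or more of these steps. For this step too the sum came within the allowance: 68.4 kcal/mol, 0.3 kcal/mol from its barrier at B3LYP-D3(BJ)/def2-SVP; taken as it is, the barrier at B3LYP/def2-SVP misses that at B3LYP-D3(BJ)/def2-SVP by 0.4 kcal/mol; this step is itself among the 112 steps counted.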